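`[CuH:4]<-1(<-[C]2N(c3c(cc(cc3C)C)C)CCN2c2c(cc(cc2C)C)C)<-[CH2:3]=[CH:1]1Cn1c2cccnc2n(-c2cccc3c2CCCC3)c1=O`

Our organic partner is an allyl group on a ring nitrogen of a fused bicyclic urea, and its alkene, C1-C3, is held side-on by Cu4. The urea ring is fused to a pyridine ring, and its other nitrogen bears a partly saturated bicyclic aryl group. Let us put the step on the board: `[CuH:4]<-1(<-[C]2N(c3c(cc(cc3C)C)C)CCN2c2c(cc(cc2C)C)C)<-[CH2:3]=[CH:1]1Cn1c2cccnc2n(-c2cccc3c2CCCC3)c1=O>>[Cu:4](<-[C]1N(CCN1c1c(cc(C)cc1C)C)c1c(C)cc(cc1C)C)[CH2:3][CH2:1]Cn1c(=O)n(-c2cccc3c2CCCC3)c2ncccc21`. What happens here is the shift of a hydride from copper to the inner carbon of a bound alkene. On the metal we list the alkene, H4 and one further ligand, a carbene whose carbon sits between the nitrogens of a saturated ring. At the start Cu4 bears a dimesityl imidazolidinylidene carbene. Turning to the alkene, C3 carries its two hydrogens and C1 carries the chain to the urea, and in the drawn product Cu4 sits on C3 as a metal alkyl. As the drawing has it, C1-H4 forms while Cu4-H4 and Cu4-C1 break. The atoms we watch are H4, C1 and Cu4, with C3 along for the ride.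

What does the board leave open? Who picked the way the alkene adds across the copper hydride? The direction of addition was fixed by the drawing and not found by the calculation, and the direction that puts Cu4 on C1 is not covered here. Does the hydride go to the alkene before it goes to the urea carbonyl or the pyridine ring? Whether the hydride would take another group of the molecule first was not examined. Which spin state do we carry along the path? The complex was taken as a singlet throughout.

OrbMol v2 (a neural network potential) provided the energies and structures; the potential was trained to reproduce ωB97M-V/def2-TZVPD, and geometries and energies carry a correction from a small network, which learned at that level from related steps but from none that leave copper on the end carbon. Now we follow the shape along the path, starting with the copper-hydride bond. At the start Cu4-H4 is 1.57 Å, at the transition state 1.63 Å. C1-H4 measures 1.57 Å at the saddle point. Cu4-C1 is 2.04 Å both at the start and at the saddle point. C1-C3 is 1.38 Å at the start and 1.44 Å in the transition state. No bond lengths are given for the end, as too few were checked.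

We turn the board over and write the energy ledger. Numbers mean gas-phase electronic energy, measured from the starting form. Climbing to the saddle point costs us a 14.5 kcal/mol barrier. The barrier rests on a single initial conformer. Counted from the start, the final form is 17.1 kcal/mol lower, and beside it we write down 31.6 kcal/mol for the reverse step. Zero-point energy is not part of the electronic energies, while a hydrogen moves in this step.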